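Let us put the two partners on the board. In `COC(=O)[C:6]#[N+:3][S-:2]` the ester group sits on C6, and C6 is joined by a triple bond to N3, which carries a formal plus charge. Next to N3 stands S2, at the end of the chain, with a formal minus charge. The other partner, `[CH:7]#[CH:8]`, has C7 and C8 sharing a triple bond; each carries one hydrogen, and neither bears any group.

Now we draw the product, `COC(=O)[c:6]1[cH:7][cH:8][s:2][n:3]1`. It has a five-membered ring with the ester group still attached. Two bonds form to close it: C6-C7 and S2-C8. One new bond joins carbon to carbon, the other joins sulfur to carbon. Going round, the ring runs C6, N3, S2, C8, C7, and the hydrogens stay on C7 and C8. C6-N3 and C7-C8, drawn as triple bonds in the reactants, are ring bonds in the product.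

That leaves us with three questions. Where along the path does the transition state lie? How high is it? And do the two new bonds change together or one after the other?

Before we walk the path, let us agree on terms. The level is B3LYP-D3(BJ)/def2-SVP in the gas phase and the energies are given in electronic energy, unless something else is named; a barrier is counted from the complex of the two partners. By bond order is meant the Wiberg bond order in the IAO basis, by charge the IAO charge.

We set off from the reactant end, and our attention goes to the saddle point. In the calculation, the transition state comes at 19% of the stretch of the path in which the bonds change. Judged by how far the bond changes have come, the transition state is early. For its height, the calculation finds a barrier in electronic energy above the complex of the two partners at B3LYP-D3(BJ)/def2-SVP in the gas phase that comes to 7.2 kcal/mol. Beside that number on the board we write a barrier in electronic energy above the complex of the two partners at ωB97M-V/def2-TZVP//B3LYP-D3(BJ)/def2-SVP in the gas phase that comes to 9.8 kcal/mol.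

Next we look at the atoms that end up as ring neighbours, C6 with C7 and S2 with C8, and we note their distances and bond orders. At 25% of the stretch of the path in which the bonds change the electronic energy at B3LYP-D3(BJ)/def2-SVP in the gas phase is 6.6 kcal/mol above the complex of the two partners, with C6-C7 at 2.15 Å (bond order 0.34), S2-C8 at 2.84 Å (0.26).

Now to the third question on the board. Each new bond has its own midpoint along the path, and we mark both of them. C6-C7 reaches half of its change at 39% of the stretch of the path in which the bonds change, and S2-C8 reaches half of its change at 47% of that stretch. Along the path the bonds change in one stage.

What remains is the product end of the path, with the ring of `COC(=O)[c:6]1[cH:7][cH:8][s:2][n:3]1` in view, and there we read the same two distances and bond orders once more. At 97% of the stretch of the path in which the bonds change the electronic energy at B3LYP-D3(BJ)/def2-SVP in the gas phase is 75.1 kcal/mol below the complex of the two partners, with C6-C7 at 1.45 Å (bond order 1.18), S2-C8 at 1.92 Å (1.10).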